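In `FC(F)(F)[C:8]1=[CH:9]CCC1` the ring carbon C8 of the double bond bears a trifluoromethyl group, and its neighbour C9 bears a hydrogen. In `O=C(C(F)(F)F)[C:8]1=[CH:9]CCC1` the same carbon C8 bears a trifluoroacetyl group, and C9 again bears a hydrogen. The other partner in both members is `C[C:3]#[N+:1][CH2-:2]`, with a methylene end at C2, N1 in the middle and a methyl group on C3.

The step as drawn for the trifluoromethyl member is `C[C:3]#[N+:1][CH2-:2].FC(F)(F)[C:8]1=[CH:9]CCC1>>C[C:3]1=[N:1][CH2:2][C@H:9]2CCC[C@@:8]12C(F)(F)F`. C3-C8 forms and C2-C9 forms, and the trifluoroacetyl member forms the same two bonds. The varied group stands directly on C8, an atom that gains a bond; C9, the atom next to it, gains a bond as well.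

What should that one change do to the barrier? The forecaster reasoned that the three-atom partner would act as a strong nucleophile and that the alkene's ability to accept electron density would govern the step. It expected negative charge to build up at C8 in the transition state. The carbonyl of the trifluoroacetyl group should spread that charge onto its oxygen through conjugation. The trifluoromethyl group should withdraw by induction alone, with no remote atom to take the charge. The forecaster expected the trifluoroacetyl member to have the lower barrier by a clear margin.

Energies are given in electronic energy at ωB97M-V/def2-TZVP//B3LYP-D3(BJ)/def2-SVP in the gas phase and a barrier is counted from the separated molecules, unless something else is named. The blind forecast that the trifluoroacetyl member would have the lower barrier holds: the barrier in electronic energy above the separated molecules at ωB97M-V/def2-TZVP//B3LYP-D3(BJ)/def2-SVP in the gas phase for the trifluoromethyl member, 2.5 kcal/mol, is higher than that for the trifluoroacetyl member, -3.4 kcal/mol. For the size of the gap, the blind forecast of 5.0 kcal/mol for the gap by which the trifluoroacetyl member would lie below the other, both barriers taken in electronic energy above the separated molecules at ωB97M-V/def2-TZVP//B3LYP-D3(BJ)/def2-SVP in the gas phase, came out 0.9 kcal/mol too small, which counts as a hit. From one member to the other, the barrier in electronic energy above the separated molecules at ωB97M-V/def2-TZVP//B3LYP-D3(BJ)/def2-SVP in the gas phase of the trifluoroacetyl member lies 5.9 kcal/mol below that of the trifluoromethyl member.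

The transition states come next, bond by bond. The changed group stands on C8. The bond to ask about next is C3-C8. C3-C8 at the transition state of the trifluoroacetyl member, 2.67 Å, is longer than that bond at the transition state of the trifluoromethyl member, 2.47 Å. At C9, the carbon with the hydrogen, the other new bond is C2-C9: C2-C9 at the transition state of the trifluoromethyl member, 2.53 Å, is longer than that bond at the transition state of the trifluoroacetyl member, 2.42 Å. Read within each member, C2-C9 at the transition state of the trifluoromethyl member, 2.53 Å, is longer than C3-C8, 2.47 Å, and C2-C9 at the transition state of the trifluoroacetyl member, 2.42 Å, is shorter than C3-C8, 2.67 Å.

What do the bonds themselves show, beyond their lengths? By bond order is meant the Wiberg bond order in the IAO basis, at B3LYP-D3(BJ)/def2-SVP. The two forming bonds have made 20% of their change in bond order on average at the transition state of the trifluoromethyl member, and the two forming bonds have made 15% of their change in bond order on average at the transition state of the trifluoroacetyl member. C2-C9 and C3-C8 are about equally far along at the transition state of the trifluoromethyl member.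

How evenly do the two bonds change in each member? The synchronicity at the transition state of the trifluoromethyl member, 0.92, is larger than that at the transition state of the trifluoroacetyl member, 0.48. As for the place of this point on the path, the transition state is early in both members.

Where does the step end? The reaction energy in electronic energy between the separate, relaxed molecules of the two sides at ωB97M-V/def2-TZVP//B3LYP-D3(BJ)/def2-SVP in the gas phase for the trifluoromethyl member, -80.7 kcal/mol, is lower than that for the trifluoroacetyl member, -74.9 kcal/mol.

A second pair of barriers comes from the level used for the geometries: the barrier in electronic energy above the separated molecules at B3LYP-D3(BJ)/def2-SVP in the gas phase for the trifluoroacetyl member, -8.3 kcal/mol, is lower than that for the trifluoromethyl member, -1.2 kcal/mol.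

Does the C3-C8 distance at the transition state go along with the barrier in this pair?

In this pair the lower barrier in electronic energy above the separated molecules at ωB97M-V/def2-TZVP//B3LYP-D3(BJ)/def2-SVP in the gas phase goes with the longer C3-C8 distance at the transition state.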